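The bonds to be made in `C/[N+:7]([O-:2])=[CH:3]/C1CC1.C[C:1]#[C:6]C=O>>C[N:7]1[O:2][C:1](C)=[C:6](C=O)[C@@H:3]1C1CC1` are C3-C6 and O2-C1. C3-N7, the double bond of the nitrone, drops to a single bond. C1-C6, a triple bond in the alkyne, stands as a double bond in the drawn ring. As drawn, from left to right, this step is a 1,3-dipolar cycloaddition of a nitrone to an alkyne.

In the left-hand partner, N7 carries a methyl group and a formal positive charge, O2 carries a formal negative charge, and C3 carries a hydrogen and the cyclopropyl group. In the right-hand partner, C1 carries a methyl group and C6 carries the formyl group. The two ends of the nitrone unit are O2 and C3, and the two ends of the triple bond are C1 and C6. O2 goes to the methyl-bearing carbon C1, and C3 goes to the formyl-bearing carbon C6. The product holds a five-membered ring. Its atoms, taken in turn, are N7, O2, C1, C6 and C3, and the methyl group on N7, the cyclopropyl group on C3 and the formyl group on C6 all stay in place.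

Two conventions hold for all that comes. By bond order is meant the Wiberg bond order in the IAO basis, by charge the IAO charge. Unless something else is named, barriers are counted from the complex of the two partners and given in electronic energy, in the gas phase, at B3LYP-D3(BJ)/def2-SVP. What the structures leave open is the height of the barrier, the place of the transition state on the path, and how far the forming bonds have changed there.

Where does the transition state lie? The transition state is reached at 37% of the stretch of the path in which the bonds change. The pairs to look at there are C3 with C6 and O2 with C1. 37% of the way along the stretch of the path in which the bonds change, the electronic energy at B3LYP-D3(BJ)/def2-SVP in the gas phase lies 16.4 kcal/mol above the complex of the two partners; C3-C6 measures 2.33 Å (bond order 0.25), O2-C1 measures 1.91 Å (0.42).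

How high is the barrier? The calculation arrives at a barrier of 16.4 kcal/mol above the complex of the two partners, in electronic energy at B3LYP-D3(BJ)/def2-SVP in the gas phase. Beside it stands a barrier of 16.5 kcal/mol above the complex of the two partners, in electronic energy at ωB97M-V/def2-TZVP//B3LYP-D3(BJ)/def2-SVP in the gas phase.

How far have the forming bonds changed at the transition state? At the transition state the two forming bonds stand, on average, at 32% of their change in bond order; under 40% counts as early and over 60% as late, so it is early; the per cent of the stretch measures something else, the place on the way.

The path has a single stage. The next point to read again concerns C3-C6 and O2-C1. 76% of the way along the stretch of the path in which the bonds change, the electronic energy at B3LYP-D3(BJ)/def2-SVP in the gas phase lies 17.8 kcal/mol below the complex of the two partners; C3-C6 measures 1.69 Å (bond order 0.87), O2-C1 measures 1.42 Å (0.98).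

The point at 76% of that stretch is not the path's end: its energy stands 26.9 kcal/mol above the minimum at the product end of the path. The step as a whole has a -44.7 kcal/mol reaction energy between the minima at the two ends of the path, in electronic energy at B3LYP-D3(BJ)/def2-SVP in the gas phase.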